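`COC(=O)[N-:6]/[N+:2](C)=[N:4]/C.C1CC1[C:3]#[CH:8]>>COC(=O)[N:6]1[N:2](C)[N:4](C)[C:3](C2CC2)=[CH:8]1`

`COC(=O)[N-:6]/[N+:2](C)=[N:4]/C.COC[C:3]#[CH:8]>>COC[C:3]1=[CH:8][N:6](C(=O)OC)[N:2](C)[N:4]1C`

The pair shown is made of two reactions of a single class: from left to right as drawn, a 1,3-dipolar cycloaddition of an azimine to an alkyne each time.

One group on the alkyne is swapped: the cyclopropyl member has a cyclopropyl ring on C3, the methoxymethyl member a methoxymethyl group. On the left-hand side of each reaction stand two separate molecules. One is the open-chain azimine, a row of three nitrogens, N6, N2 and N4. N6 carries the negative charge and a methoxycarbonyl group, N2 carries the positive charge and a methyl group, and N4, joined to N2 by a double bond, carries a methyl group. The other molecule is the terminal alkyne, with C3 triple-bonded to C8 and a hydrogen on C8. On the right-hand side stands one uncharged molecule, a five-membered ring of N6, N2, N4, C3 and C8. For both members, the new bonds are N4-C3 and N6-C8. N4-N2 drops to a single bond, and C3-C8 is drawn as a double bond where the left-hand side has a triple bond. The changed group sits directly on C3 on both sides, an atom whose bonds change. In the cyclopropyl member, a ring carbon is bonded to C3. In the methoxymethyl member, a methylene carbon is bonded to C3, and the oxygen on that carbon stands two bonds away from C3.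

The four numbers rest on the structures optimised in the gas phase; either member's reaction energy is a difference between the separate, relaxed molecules of the two sides: right-hand side less left-hand side; lower means more negative or less positive, and a lower member is named only where the two differ by more than 1.0 kcal/mol; only the medium changes; the reaction energies stay electronic and at B3LYP-D3(BJ)/def2-SVP.

Taken in the gas phase, the reaction energy is -64.7 kcal/mol in the cyclopropyl member's case and -67.0 kcal/mol in the methoxymethyl member's: a difference of 2.3 kcal/mol, and the methoxymethyl member lies lower.

In a conductor-like polarizable continuum model of toluene, -60.2 kcal/mol is computed as the reaction energy of the cyclopropyl member, -62.4 kcal/mol as that of the methoxymethyl member, so that the methoxymethyl member lies 2.2 kcal/mol lower.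

The difference, the methoxymethyl member's reaction energy less the cyclopropyl member's, is itself a reaction energy: that of a formal exchange, the methoxymethyl member's reaction run forwards and the cyclopropyl member's run backwards.

As the medium changes, the cyclopropyl member's reaction energy shifts by +4.5 kcal/mol, the methoxymethyl member's by +4.6 kcal/mol; the difference reads -2.3 kcal/mol in the gas phase and -2.2 kcal/mol in the conductor-like model of toluene and so changes by 0.1 kcal/mol.

In this class, where 570 pairs of 377 reactions are counted, a reaction energy shifts by 3.7 kcal/mol in the median, a difference by 0.8 kcal/mol (sizes only); eight in ten differences change by 1.7 kcal/mol at most; a lower member can be named in the gas phase in 447 pairs: in the conductor-like model of toluene the same member is lower in 423, the other in none, and the call is too close in 24; this pair is part of that count.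

For a pair of the class that was not counted, the difference in the gas phase serves as the estimate in the conductor-like model of toluene, to within 1.7 kcal/mol eight times out of ten; the lower member stays the lower in 423 of 447 pairs that can be ranked; the 0.8 kcal/mol of a difference compares with 3.7 kcal/mol for a reaction energy on its own: at least double; the accuracy of the continuum model is not what these counts test.

This pair: a change of 0.1 kcal/mol in the difference, within the 1.7 kcal/mol that covers eight pairs in ten; the ranking is the same both times: the methoxymethyl member lies lower in the gas phase and in the conductor-like model of toluene.

How often such an estimate holds was counted on some computed cases of the class; for further cases it may hold less often.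

With the geometries unchanged, a better level, ωB97M-V/def2-TZVP, gives gas-phase reaction energies of -63.6 kcal/mol for the cyclopropyl member and -64.3 kcal/mol for the methoxymethyl member. By those values the two reaction energies are too close to rank. In toluene, by the same solvent shifts as above, they become -59.1 kcal/mol for the cyclopropyl member and -59.7 kcal/mol for the methoxymethyl member, so there the two reaction energies are too close to rank.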